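`C[N:1]([SiH3:5])[C:6](OCC#N)=[O:8]`

Nitrogen N1 carries a methyl group and a silyl group, silicon Si5 carries three hydrogens, and the neighbouring carbonyl carbon C6 carries the doubly bonded oxygen O8 and a cyanomethoxy group: `C[N:1]([SiH3:5])[C:6](OCC#N)=[O:8]>>C/[N:1]=[C:6](\OCC#N)[O:8][SiH3:5]`. The step drawn here, read from left to right, is a 1,3-shift of a silyl group from nitrogen to oxygen. The molecule on the left is a carbamate whose ester oxygen bears the cyanomethyl group, with N1 joined to C6 through a single bond. The molecule on the right has C6 joined to N1 by a double bond and to two singly bonded oxygens, O8 and the oxygen of the cyanomethoxy group. N1 there has two neighbours, the methyl carbon and C6, and O8 has two, C6 and Si5. The new bond is Si5-O8, and the bond that is gone is Si5-N1. N1-C6 rises to a double bond and C6-O8 drops to a single bond. Electronic energies in the gas phase are used throughout; the two levels differ in how the energy is computed, not in the structures: the geometries are those of B3LYP-D3(BJ)/def2-SVP; reaction energies are differences between the reactant and the product, each at its lowest located minimum. At B3LYP-D3(BJ)/def2-SVP this step's reaction energy is 13.5 kcal/mol; at B3LYP-D3(BJ)/def2-TZVP it is 11.8 kcal/mol: the reaction energy shifts by -1.7 kcal/mol. For this class (198 counted steps), the shift has a median of -1.7 kcal/mol, eight of ten from -2.3 kcal/mol to -1.5 kcal/mol; among those counted, this step lies inside that span. On a further step of the class, the class's rule gives that step's reaction energy at B3LYP-D3(BJ)/def2-TZVP as the one at B3LYP-D3(BJ)/def2-SVP less 1.7 kcal/mol, give or take 0.6 kcal/mol (how far that span reaches from its median); that margin is on the change of level alone. On this step 13.5 kcal/mol less 1.7 kcal/mol gives 11.8 kcal/mol, which is the value computed at B3LYP-D3(BJ)/def2-TZVP to the tenth.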